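`C[Si](C)(C)C[N+:1]([CH-:8][C:6](C)=[CH2:5])=[CH2:2]>>C[Si](C)(C)C[N:1]1[CH:8]=[C:6](C)[CH2:5][CH2:2]1`

`C[C:6](=[CH2:5])[CH-:8][N+:1](c1ccc(C#N)cc1)=[CH2:2]>>C[C:6]1=[CH:8][N:1](c2ccc(C#N)cc2)[CH2:2][CH2:5]1`

Each of the two reactions drawn here, read from left to right, is a 1,5-electrocyclisation of a C-vinyl azomethine ylide.

The single change between the two structures is the group on N1: the (trimethylsilyl)methyl member carries a (trimethylsilyl)methyl group there, and the 4-cyanophenyl member a 4-cyanophenyl group. In the (trimethylsilyl)methyl member a methylene carbon joins N1 to the silicon; in the 4-cyanophenyl member a carbon of the benzene ring is bonded to N1, with the cyano group para to that carbon. Everything else is drawn alike. Each reactant is an open chain of five atoms, C2, N1, C8, C6 and C5, with a positive formal charge on N1 and a negative one on C8. C2 is a methylene end doubly bonded to N1, and C5 is a methylene end doubly bonded to C6, which bears a methyl group. The new bond C2-C5 forms between these two ends, so the chain closes to a five-membered ring; no bond breaks. In the same step N1-C2 drops to a single bond, C6-C5 drops to a single bond, and C8-C6 rises to a double bond. The varied group stands on N1, a ring atom that neither gains nor loses a neighbour and is directly bonded to C2, one end of the new bond. Each product is neutral, and its ring holds C2 and C5 as adjacent methylene carbons.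

Both members' barriers are counted from the reactant at its lowest located minimum; a gap is called only where it is larger than 1.0 kcal/mol; the energies in both media rest on the geometries optimised in the gas phase; the barriers are given in electronic energy, all of them at B3LYP-D3(BJ)/def2-SVP. The (trimethylsilyl)methyl member's barrier stands at 11.1 kcal/mol and the 4-cyanophenyl member's at 7.4 kcal/mol in the gas phase; the 4-cyanophenyl member's is the lower by 3.7 kcal/mol. In a conductor-like polarizable continuum model of acetonitrile the barrier is 11.7 kcal/mol for the (trimethylsilyl)methyl member and 7.3 kcal/mol for the 4-cyanophenyl member; the gap is 4.4 kcal/mol, and the lower barrier is the 4-cyanophenyl member's. From the gas phase to the conductor-like model of acetonitrile the (trimethylsilyl)methyl member's barrier moves by +0.6 kcal/mol and the 4-cyanophenyl member's by -0.1 kcal/mol; taken as the 4-cyanophenyl member's barrier less the (trimethylsilyl)methyl member's, the gap is -3.7 kcal/mol in the gas phase and -4.4 kcal/mol in the conductor-like model of acetonitrile, a move of 0.7 kcal/mol. For the 123 pairs counted in this class, which 79 reactions make up, a single barrier moves by a median of 0.3 kcal/mol, the gap of a pair by a median of 0.2 kcal/mol, signs left aside; eight of ten gaps stay within 1.0 kcal/mol; among the 61 pairs with a called gap in the gas phase the order is the same in the conductor-like model of acetonitrile for 44, the other way round for none and too close to call for 17; this pair is among those counted. Should a further pair of this class come up, the gap in the gas phase carries over to the conductor-like model of acetonitrile as it is, within 1.0 kcal/mol in eight cases of ten; against a gap's 0.2 kcal/mol, a barrier's own median move is 0.3 kcal/mol: more, but not twice as much; how true the continuum model is lies outside these numbers. Here the gap moves by 0.7 kcal/mol, which is within the allowance of 1.0 kcal/mol; the order of the two holds, with the 4-cyanophenyl member the lower in the gas phase as in the conductor-like model of acetonitrile.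

How often such an estimate holds was counted on some computed cases of the class; for further cases it may hold less often.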